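In `FC(F)(F)/[C:5](=[CH:7]/[C:4](c1ccc(Br)cc1)=[O:9])[O:6][SiH3:1]>>FC(F)(F)[C:5](/[CH:7]=[C:4](/c1ccc(Br)cc1)[O:9][SiH3:1])=[O:6]`, what has to happen for the silyl group to change oxygens, and how high is the barrier?

One bond has to be made and one broken: O9-Si1 forms and O6-Si1 breaks. Those are the only bonds that appear or vanish, and Si1 keeps its three hydrogens at both ends of the step.

Now look at what carries the two oxygens. On the left, O6 is singly bonded to C5, C5 is doubly bonded to C7, C7 is singly bonded to C4, and C4 is doubly bonded to O9. That makes a chain of five atoms, with silicon on the oxygen at one end and nothing further on the oxygen at the other. On the right, the single and double bonds have traded places along the whole chain. C5-O6 rises to a double bond and C7-C5 drops to a single bond. C4-C7 rises to a double bond and O9-C4 drops to a single bond.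

Count the bonds to check this. O6 has two single bonds on the left and one double bond on the right, and O9 has the reverse. C4, C5 and C7 each keep four bonds on both sides, so the change at silicon and the change along the chain belong to the same step.

The substituents stay where they are: the trifluoromethyl group on C5, the para-bromophenyl ring on C4 and the hydrogen on C7. As drawn on the left, O6 and C4 stand on the same side of the C5-C7 double bond. The two ends of the step are therefore isomers that differ in which carbon holds the carbonyl oxygen: C4, next to the ring, on the left, and C5, next to the trifluoromethyl group, on the right.

How high is the saddle point between these two structures?

Energies are electronic, at B3LYP-D3(BJ)/def2-SVP; the barrier is counted from the minimum at the reactant end of the path; each number in a solvent rests on single points at the gas-phase geometries and is set against the gas phase; 0.5 kcal/mol or less counts as about the same. In the calculation, the passage of Si1 from O6 to O9 has a barrier of 6.2 kcal/mol in the gas phase. In acetonitrile the conductor-like model lowers the barrier by 1.1 kcal/mol and SMD lowers it by 1.4 kcal/mol. In toluene the conductor-like model lowers the barrier by 0.6 kcal/mol and SMD lowers it by 0.5 kcal/mol: the second counts as about the same as in the gas phase. Between the two solvents in the conductor-like model the barrier differs by 0.5 kcal/mol, which counts as about the same. Charges are IAO charges. The labelled atoms are Si1, the oxygens O6 and O9, and the carbons C4, C5 and C7; at them O9-Si1 forms, O6-Si1 breaks, C4-C7 and C5-O6 rise to double bonds, and O9-C4 and C7-C5 drop to single bonds. The labelled atoms bear about as much charge, whatever its sign, at the transition state as at the reactant end of the path. In every 100 steps computed alike whose labelled atoms bear about as much charge, signs aside, at the transition state, acetonitrile in the conductor-like model lowers the barrier in 46, raises it in 18 and leaves it about the same in 36: this step belongs to the 46 with the lower barrier; in SMD acetonitrile lowers this step's barrier.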